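Which bonds change when one open-chain amino alcohol splits into two molecules, and what is the barrier of that step? The reactant `CNC[CH2:3][CH2:5][OH:9]` is a chain of three methylene carbons with a hydroxyl group at one end and a methylamino group at the other. The hydroxyl oxygen O9 sits on C5, which also bears two hydrogens, H5 among them. Next to C5 stands C3, a methylene carbon whose other neighbour is the methylene carbon on nitrogen. The reaction as drawn is `CNC[CH2:3][CH2:5][OH:9]>>[H]/[O+:9]=[C-:5]\[H].CNC[CH3:3]`. This step is classed by the bonds that change in it: a carbon-hydrogen bond forms, a carbon-carbon bond breaks, a carbon-hydrogen bond breaks and a carbon-oxygen single bond becomes a double bond; the other members are steps that start from one molecule, taken from two public data sets and computed anew, that share this pattern. For the class it counts which bonds change and which of them share an atom, nothing else in the molecule; no member has more than 10 non-hydrogen atoms.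

Two bonds break at C5, namely C5-C3 and C5-H5, and one bond forms, C3-H5. The chain divides at C5-C3, the bond between the carbon bearing oxygen and its neighbour. H5, drawn on C5 in the reactant, is bonded to C3 in the product. In the same step C5-O9 rises to a double bond. At the saddle point, three of the four named atoms form a ring, and the fourth lies outside it. One neutral molecule gives two products, neither with a net charge. The fragment from the oxygen end is `[H]/[C-:5]=[O+:9]\[H]`: C5 bears one hydrogen and a formal negative charge, and O9 bears one hydrogen and a formal positive charge. The other product is ethylmethylamine, `[CH3:3]CNC`, in which C3 is a methyl carbon bearing the former H5.

B3LYP-D3(BJ)/def2-SVP for energies, geometries and harmonic frequencies alike, an ideal gas at 298.15 K and 1 atm; in this class one molecule passes through the saddle point, and barriers count from the minimum at the reactant end of the path. From electronic to Gibbs free energy a barrier adds three changes: zero-point energy, thermal enthalpy, and entropy times minus the temperature. The electronic barrier of this step, 80.9 kcal/mol, becomes 76.1 kcal/mol in free energy: the correction amounts to -4.8 kcal/mol. 199 steps of the class are counted: their median correction is -4.2 kcal/mol, and four of five run from -6.1 kcal/mol to -3.2 kcal/mol; this step's correction lies inside that range. With 4.2 kcal/mol taken off, the electronic barrier met the barrier in free energy within 1.9 kcal/mol in at least four of five counted steps; the same serves for a further step of the class. Here: 76.7 kcal/mol with the median correction, 76.1 kcal/mol by the calculation: 0.6 kcal/mol apart, inside the margin.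

How often such an estimate holds was counted on some computed cases of the class; for further cases it may hold less often.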